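How high is the barrier for this step? Begin with the drawing and read what sits on the metal.

`[RhH:1]<-1(<-[CH2:3]=[CH:2]1[C@@H]1OC(c2ccc(OC)cc2)=N[C@H]1CO)(<-[C-]#[O+])(<-[C-:5]#[O+])<-[P](C(C)C)(C(C)C)C(C)C>>[Rh:1](<-[C-:5]#[O+])([C@H:2]([CH3:3])[C@@H]1OC(c2ccc(cc2)OC)=N[C@H]1CO)(<-[C-]#[O+])<-[P](C(C)C)(C(C)C)C(C)C`

The step is a hydride shift from rhodium to the end carbon of a bound alkene. At the start Rh1 holds triisopropylphosphine and two carbon monoxide ligands. Rh1 also holds H1 and, side-on, the alkene C2-C3. C2 carries a five-membered ring containing an oxygen and a nitrogen, and that ring bears a methoxyphenyl group and a hydroxymethyl group. As drawn, C3-H1 forms, and Rh1-H1 and Rh1-C3 break. The neural network potential OrbMol v2 produced the geometries and energies. The alkene starts turned across the bond from Rh1 to H1 and must line up on the way.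

A forecaster worked from the drawing, the kind of step and a note on the starting form, with no number in hand, and judged that turning the alkene would cost part of the barrier, as the two carbon monoxide ligands competed for the same metal electrons. Hydride transfer on rhodium seemed easy in itself. Yet the forecaster saw the metal staying on C2 and feared that the ring there would press against the large phosphine at the saddle point. The ring oxygen seemed to offer only slight help to the new bond between metal and carbon. The product looked like a crowded alkyl on a metal that had given up coordination, with a weak contact from a nearby bond or ring atom recovering a little, and the forecaster judged the step slightly uphill. At the saddle point, the forecaster pictured the hydrogen migrating with its bond to the metal largely intact and the new bond to C3 still long, in a fairly early transfer.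

Now the calculation. OrbMol v2 aims to copy ωB97M-V/def2-TZVPD; a small network trained at that level on similar steps corrected the electronic energies. Electronic energies hold no zero-point energy, and a hydrogen moves in this step. Values are gas-phase electronic energy, counted from the first minimum. The path climbs to a saddle point 13.2 kcal/mol above the start. A single initial conformer underlies the barrier. Forms with the ligands rearranged were not computed. For the barrier the guess came to 12.0 kcal/mol, 1.2 kcal/mol too low. The step ends 8.4 kcal/mol below its start. That leaves 21.6 kcal/mol for the reverse step. For the end minus the start the forecast came to 3.0 kcal/mol, 11.4 kcal/mol too high.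

Turn next to the geometry. Rh1-H1 moves from 1.56 Å in the reactant form to 1.62 Å at the saddle point. The forecast of 1.62 Å for Rh1-H1 at the transition state met the computed value. At the transition state C3-H1 is 1.62 Å, in the product form 1.09 Å. The guess of 1.75 Å for C3-H1 in the transition state was 0.13 Å too long. At the transition state Rh1-C3 stands at 2.26 Å, and Rh1-C2 stands at 2.14 Å in the transition state. At the saddle point C2-C3 comes to 1.42 Å; it is 1.40 Å in the reactant form and 1.53 Å in the product form. At the saddle point the angle C2-Rh1-H1 comes to 78°, and at the transition state the angle Rh1-H1-C3 comes to 88°.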